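`C[C:3]1=[C:6](c2ccc([N+](=O)[O-])cc2)[CH2:5]O[CH2:7]1>>C[c:3]1[c:6](-c2ccc([N+](=O)[O-])cc2)[cH:5]o[cH:7]1.[H][H]`

`C[C:3]1=[C:6](Oc2ccccc2)[CH2:5]O[CH2:7]1>>C[c:3]1[c:6](Oc2ccccc2)[cH:5]o[cH:7]1.[H][H]`

The pair shown is made of two reactions of a single class: from left to right as drawn, a loss of dihydrogen from a five-membered ring (a 1,4-elimination across the ring) each time.

The 4-nitrophenyl member and the phenoxy member share one frame: a five-membered ring made of C3, C6, C5, the ring oxygen and C7, with a methyl group on C3. On the left-hand side of each reaction stands a single molecule. Its ring has one carbon-carbon double bond, between C3 and C6, and two methylene carbons, C5 and C7, each joined to the ring oxygen. On the right-hand side stand two molecules: a furan, with the ring now carrying two carbon-carbon double bonds, and dihydrogen.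

The right-hand side has a bond that the left-hand side lacks, H5-H7, which is the bond of the dihydrogen. The bonds H5-C5 and C7-H7 are gone. Inside the ring, C5-C6 rises to a double bond, C3-C7 rises to a double bond, and C6-C3 drops to a single bond. All of this is the same in both members.

The one group that is changed is the substituent on C6. In the 4-nitrophenyl member, C6 carries a benzene ring through a carbon atom of that ring, with the nitro group at the para position. In the phenoxy member, C6 carries a phenyl ring through an oxygen atom. On both sides of each reaction the group is attached directly to C6, an atom whose ring bonds change. That places it next to C5 and C3, with C7 one atom further off, beyond C3.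

The four reaction energies are electronic energies, computed at B3LYP-D3(BJ)/def2-SVP; reactants and products keep their gas-phase structures, and the solvent model is applied to these in a single-point calculation; for both members the reaction energy is taken between the separate, relaxed molecules of the two sides, right-hand side less left-hand side; lower means more negative or less positive, and a lower member is named only where the two differ by more than 1.0 kcal/mol.

The 4-nitrophenyl member has a reaction energy of 14.1 kcal/mol in the gas phase, the phenoxy member one of 15.5 kcal/mol: a difference of 1.4 kcal/mol, and the 4-nitrophenyl member lies lower.

Taken in a conductor-like polarizable continuum model of acetonitrile, the reaction energy is 14.7 kcal/mol in the 4-nitrophenyl member's case and 15.8 kcal/mol in the phenoxy member's; the 4-nitrophenyl member's reaction energy is the lower of the two, by 1.1 kcal/mol.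

Run the phenoxy member's reaction forwards and the 4-nitrophenyl member's backwards, on paper: the energy of that exchange is the phenoxy member's reaction energy less the 4-nitrophenyl member's.

Between the gas phase and the conductor-like model of acetonitrile the shifts in reaction energy are +0.6 kcal/mol for the 4-nitrophenyl member, +0.3 kcal/mol for the phenoxy member: the difference goes from +1.4 kcal/mol to +1.1 kcal/mol, a change of 0.3 kcal/mol.

Within the class (213 counted pairs from 178 reactions), this change of medium shifts a reaction energy by 1.1 kcal/mol and the difference within a pair by 0.1 kcal/mol, median sizes; in eight pairs out of ten the difference changes by at most 0.3 kcal/mol; ranking is possible in the gas phase for 88 pairs: in the conductor-like model of acetonitrile the ranking comes out the same in 82, opposite in none, too close to call in 6; this pair was itself counted.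

If a further pair from the class is to be judged, estimate the difference in the conductor-like model of acetonitrile by the one in the gas phase; eight times out of ten the two lie within 0.3 kcal/mol; the ranking is kept in 82 of 88 ranked pairs; one reaction energy alone shifts by 1.1 kcal/mol in the median, at least double the 0.1 kcal/mol of a difference; whether the continuum model is right in itself, these counts do not say.

For this pair the rule is off by 0.3 kcal/mol, a miss within the 0.3 kcal/mol that covers eight pairs in ten; in the gas phase as in the conductor-like model of acetonitrile, the lower reaction energy belongs to the 4-nitrophenyl member.

How often such an estimate holds was counted on some computed cases of the class; for further cases it may hold less often.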